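Here is the step as drawn: `CO[C:5](=[CH2:8])[O:2][CH2:9][C:3](C(=O)N(C)C)=[CH2:7]>>CO[C:5]([CH2:8][CH2:7][C:3](C(=O)N(C)C)=[CH2:9])=[O:2]`. C5 carries a methoxy group and O2, and a double bond joins it to the methylene end C8. O2 links C5 to the methylene C9, and C9 sits on C3. C3 bears the dimethylamide group and a double bond to the methylene end C7. Reading across the arrow, C8-C7 forms and O2-C9 breaks. C5-O2 rises to a double bond, as does C9-C3, while C8-C5 and C3-C7 each drop to a single bond. The methoxy group ends up on an ester, and the dimethylamide group stays on C3.

As drawn, from left to right, this step is a Claisen-type [3,3]-sigmatropic rearrangement of an allyl vinyl or allyl aryl ether, sulfide or amine.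

At the saddle point the reacting atoms form a ring of six atoms, in the boat shape. The forecaster reasoned that the methoxy group on C5 should push electron density toward C8 and lower the barrier. It thought the dimethylamide group would have a small effect on the barrier, since it would stay conjugated with a double bond on both sides. The forecaster expected a boat ring to cost extra energy over a chair ring. The forecaster also expected a strongly downhill reaction because the ester should be far more stable than the reactant.

Unless something else is named, an energy here is an electronic energy at ωB97M-V/def2-TZVP on geometries from B3LYP-D3(BJ)/def2-SVP in the gas phase, and a barrier is counted from the reactant at its lowest located minimum. The calculation finds a 24.3 kcal/mol barrier in electronic energy above the reactant at its lowest located minimum at ωB97M-V/def2-TZVP//B3LYP-D3(BJ)/def2-SVP in the gas phase. The blind forecast of 31.0 kcal/mol for the barrier in electronic energy above the reactant at its lowest located minimum at ωB97M-V/def2-TZVP//B3LYP-D3(BJ)/def2-SVP in the gas phase lies 6.7 kcal/mol over the calculated value.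

That is the bare electronic figure. Zero-point energy is the vibrational energy a molecule keeps even at absolute zero. With that term included, the saddle point stands at a 23.8 kcal/mol barrier in electronic energy with zero-point energy above the reactant at its lowest located minimum at ωB97M-V/def2-TZVP//B3LYP-D3(BJ)/def2-SVP in the gas phase. Enthalpy is the next kind, with a 23.2 kcal/mol barrier in enthalpy above the reactant at its lowest located minimum at ωB97M-V/def2-TZVP//B3LYP-D3(BJ)/def2-SVP in the gas phase. Going from electronic energy to enthalpy at B3LYP-D3(BJ)/def2-SVP in the gas phase lowers the barrier, counted from the reactant at its lowest located minimum, by 1.1 kcal/mol. Free energy comes after it, with a 25.9 kcal/mol barrier in free energy (harmonic, 1 atm) above the reactant at its lowest located minimum at ωB97M-V/def2-TZVP//B3LYP-D3(BJ)/def2-SVP in the gas phase. Going from electronic energy to free energy (harmonic, 1 atm) at B3LYP-D3(BJ)/def2-SVP in the gas phase raises the barrier, counted from the reactant at its lowest located minimum, by 1.6 kcal/mol. A different treatment of the low modes gives a 24.7 kcal/mol barrier in free energy (low modes after Grimme, 1 atm) above the reactant at its lowest located minimum at ωB97M-V/def2-TZVP//B3LYP-D3(BJ)/def2-SVP in the gas phase. Changing the standard state gives a 25.9 kcal/mol barrier in free energy (harmonic, 1 M) above the reactant at its lowest located minimum at ωB97M-V/def2-TZVP//B3LYP-D3(BJ)/def2-SVP in the gas phase and a 24.7 kcal/mol barrier in free energy (low modes after Grimme, 1 M) above the reactant at its lowest located minimum at ωB97M-V/def2-TZVP//B3LYP-D3(BJ)/def2-SVP in the gas phase.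

Where does the count start? The minimum at the reactant end of the path is a starting point of its own, and from there the climb comes to a 21.4 kcal/mol barrier in electronic energy above the minimum at the reactant end of the path at ωB97M-V/def2-TZVP//B3LYP-D3(BJ)/def2-SVP in the gas phase.

Now for where the step leads. The path closes with a reaction energy of -39.0 kcal/mol in electronic energy between the minima at the two ends of the path at ωB97M-V/def2-TZVP//B3LYP-D3(BJ)/def2-SVP in the gas phase. The geometry method gives a reaction energy of -38.4 kcal/mol in electronic energy between the minima at the two ends of the path at B3LYP-D3(BJ)/def2-SVP in the gas phase. A third figure is a reaction energy of -39.1 kcal/mol in electronic energy between the separate, relaxed molecules of the two sides at ωB97M-V/def2-TZVP//B3LYP-D3(BJ)/def2-SVP in the gas phase. The blind forecast of -25.0 kcal/mol for the reaction energy in electronic energy between the separate, relaxed molecules of the two sides at ωB97M-V/def2-TZVP//B3LYP-D3(BJ)/def2-SVP in the gas phase lies 14.1 kcal/mol over the calculated value.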